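`C[Si](C)(C)Cc1cccc[c:9]1[N+:3]#[C-:4]`

A: The forecaster pictured C9 bridging N3 and C4 at the saddle point, with the ring carbon bound to both ends of the isocyanide group.

B: Start with what is drawn. What do the two structures hold?

A: The reactant is `[C-:4]#[N+:3][c:9]1ccccc1C[Si](C)(C)C`. Its ring carbon C9 carries the isocyanide group through N3, and the trimethylsilylmethyl group stands on the neighbouring ring carbon. N3 bears the formal positive charge and C4 the formal negative one. The product is `C[Si](C)(C)Cc1cccc[c:9]1[C:4]#[N:3]`. There C9 is joined to C4, and N3 is the terminal atom of the cyano group. C9-C4 forms and C9-N3 breaks. As drawn, from left to right, this step is a rearrangement of an isocyanide to a nitrile.

B: What barrier did the forecaster reason toward from that picture?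

A: It reasoned that the pi electrons of the ring could support an electron-deficient bridging carbon. The forecaster expected this aryl shift to go somewhat more easily than an alkyl shift. The silicon should stay a spectator, and the group on the neighbouring carbon should lower the barrier only a little.

B: And the lengths of the two changing bonds?

A: The forecaster expected C9-N3 to be stretched beyond a normal single bond. It reasoned that C9-C4 would still be long because the new bond would be only partly made.

B: Where on the path would that put the saddle point?

A: The forecaster reasoned that the two distances would be comparable and that the step would be thermoneutral to modestly exothermic. It concluded that the transition state would be central, roughly midway along the path.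

B: Now the calculation. What does the path look like?

A: The path has a single stage.

B: How high is the climb?

A: Barriers are counted from the reactant at its lowest located minimum; unless something else is named they are given in electronic energy, in the gas phase, at ωB97M-V/def2-TZVP//B3LYP-D3(BJ)/def2-SVP. The climb comes out as a 37.6 kcal/mol barrier in electronic energy above the reactant at its lowest located minimum at ωB97M-V/def2-TZVP//B3LYP-D3(BJ)/def2-SVP in the gas phase. The blind forecast of 37.0 kcal/mol for the barrier in electronic energy above the reactant at its lowest located minimum at ωB97M-V/def2-TZVP//B3LYP-D3(BJ)/def2-SVP in the gas phase was 0.6 kcal/mol too low, which counts as a hit.

B: Next the bond that breaks, C9-N3.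

A: The optimised structure has C9-N3 at 1.38 Å at the reactant end of the path. The saddle point has C9-N3 at 1.81 Å at the transition state. The forecast of 1.80 Å for C9-N3 was 0.01 Å too short, which counts as a hit.

B: And the new bond between the ring carbon and C4?

A: The product carries C9-C4 at 1.43 Å at the product end of the path. In the computed saddle point stands C9-C4 at 1.63 Å at the transition state. The forecast of 1.90 Å for C9-C4 was 0.27 Å too long.

B: That leaves the position of the saddle point. How far have the bonds come by then?

A: The charges are IAO charges and the bond orders are of Wiberg's kind, in the IAO basis, at B3LYP-D3(BJ)/def2-SVP. The saddle point carries C9-C4 with a bond order of 0.71 at the transition state, beside C9-N3 with a bond order of 0.43. C9-C4 has covered 64% of the way to its product bond order, and C9-N3 has covered 61% of the way to its product bond order.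

B: How even is the change across the pair?

A: The two forming and breaking bonds have made 62% of their change in bond order on average. The calculation also assigns a synchronicity of 0.98 at the transition state. The blind forecast that the transition state would be central does not hold: the saddle point is late.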